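A: At first sight the forecaster thought of a chain of five carbons.

B: Show me the step.

A: As drawn, it is `C=C/[CH:3]=[CH:1]\[CH:8]=[C:4](\C(=O)OC)[CH2:7]CC>>C=C[CH2:3]/[CH:1]=[CH:8]\[C:4](C(=O)OC)=[CH:7]\CC`.

B: Which chain do you mean?

A: It runs C7, C4, C8, C1, C3. H7 sits on C7 in the reactant and on C3 in the product, so H7-C7 breaks and H7-C3 forms. C7 also carries an ethyl group, C4 carries the methyl ester group, and C3 carries a vinyl group.

A: As drawn, from left to right, this step is a [1,5]-sigmatropic hydrogen shift.

B: What would set the height of the barrier?

A: The forecaster reasoned that a carbon-hydrogen bond would be partly broken at the transition state, while delocalisation around the array would repay only part of that cost. It thought that the ester group on C4 would stabilise the delocalised transition state to a modest extent.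

B: And where would the saddle point lie along the path?

A: The forecaster judged that the vinyl group would end up as an isolated alkene and that the ester would stay conjugated with a new diene. It concluded that the two sides should lie close in energy and that the transition state should be central.

B: What about the two distances to the hydrogen?

A: The forecaster argued that the ethyl group on C7 and the secondary character of both end carbons would keep H7 roughly equidistant from C3 and C7.

B: Now the calculation. What kind of saddle point does it find?

A: The optimised structure has a single imaginary frequency of 1499i cm-1, and the path runs in one stage.

B: Does the medium move the barrier?

A: For the energies that come next, unless something else is named, an energy here is a free energy (low modes after Grimme, 1 atm) at PBE0-D3(BJ)/def2-TZVP on geometries from B3LYP-D3(BJ)/def2-SVP in the gas phase, and a barrier is counted from the reactant at its lowest located minimum. Going from the gas phase to the SMD (solvation model based on density) continuum model of toluene at B3LYP-D3(BJ)/def2-SVP, in electronic energy, moves the barrier, counted from the reactant at its lowest located minimum, by 0.3 kcal/mol, which counts as about the same. Going from the gas phase to the SMD (solvation model based on density) continuum model of acetonitrile at B3LYP-D3(BJ)/def2-SVP, in electronic energy, moves the barrier, counted from the reactant at its lowest located minimum, by 0.6 kcal/mol, which counts as about the same.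

B: How high is the barrier itself?

A: Keeping the structures of the saddle point and of the minima on both sides as B3LYP-D3(BJ)/def2-SVP gave them, the barrier in free energy (low modes after Grimme, 1 atm) above the reactant at its lowest located minimum in the gas phase is 38.7 kcal/mol at B3LYP-D3(BJ)/def2-SVP, 40.0 kcal/mol at B3LYP-D3(BJ)/6-31G(d), 36.4 kcal/mol at PBE0-D3(BJ)/def2-SVP, 41.2 kcal/mol at ωB97X-D/def2-TZVP and 37.3 kcal/mol at PBE0-D3(BJ)/def2-TZVP. The blind forecast of 36.0 kcal/mol for the barrier in free energy (low modes after Grimme, 1 atm) above the reactant at its lowest located minimum at PBE0-D3(BJ)/def2-TZVP//B3LYP-D3(BJ)/def2-SVP in the gas phase lies 1.3 kcal/mol under the calculated value and counts as a hit.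

B: Where is the hydrogen at the top?

A: On the breaking side, the path opens with an H7-C7 distance of 1.10 Å at the reactant end of the path, and the saddle point has an H7-C7 distance of 1.40 Å at the transition state. The forecast of 1.43 Å for H7-C7 is 0.03 Å longer than the calculated value and counts as a hit. On the forming side, the path closes with an H7-C3 distance of 1.11 Å at the product end of the path, and the saddle point has an H7-C3 distance of 1.46 Å at the transition state. The forecast of 1.42 Å for H7-C3 is 0.04 Å shorter than the calculated value and counts as a hit.

B: What do the bonds of the chain look like there?

A: Charges are IAO charges and bond orders are Wiberg bond orders in the IAO basis, at B3LYP-D3(BJ)/def2-SVP. Along the chain, the saddle point has C7-C4 with a bond order of 1.33 at the transition state and C4-C8 with a bond order of 1.32. The other pair is C8-C1 with a bond order of 1.56 and C1-C3 with a bond order of 1.27.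

B: And the charges on the two end carbons?

A: The donor end has C7 with a charge of -0.24 e at the reactant end of the path, then C7 with a charge of -0.15 e at the transition state. The receiving end has C3 with a charge of -0.14 e at the reactant end of the path, then C3 with a charge of -0.18 e at the transition state.

B: How far have the two bonds to the hydrogen come?

A: The saddle point carries H7-C7 with a bond order of 0.47 and H7-C3 with a bond order of 0.43. H7-C7 has made 51% of its change in bond order, and H7-C3 has made 46% of its change in bond order. On average the two forming and breaking bonds stand at 49% of their change in bond order. The blind forecast that the transition state would be central holds: this is a central transition state.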